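Note to self, start from the drawing: `C[C:5](=[O:10])[C:8](c1cccnc1)=[C:7]=[O:6].CO[C:9]#[CH:1]>>CO[c:9]1[o:10][c:5](C)[c:8](-c2cccnc2)[c:7](=[O:6])[cH:1]1`.

As drawn, from left to right, this step is a [4+2] cycloaddition of an alpha-oxoketene with an alkyne to a 4H-pyran-4-one.

The central carbon of the oxoketene, C8, carries three things: the pyridine ring, attached through a ring carbon with one carbon between it and the ring nitrogen; the acetyl carbon C5, which holds a methyl group and the double bond to O10; and the ketene carbon C7, double-bonded to C8 and to O6. The alkyne is short: C9 carries a methoxy group, C1 carries one hydrogen, and a triple bond joins them.

Two bonds form. O10-C9 joins the acetyl oxygen to the methoxy-bearing alkyne carbon, leaving C9 with two oxygens on it. C7-C1 joins the ketene carbon to the hydrogen-bearing alkyne carbon. The new bonds close a ring of six atoms in the product: O10, C5, C8, C7, C1, C9. In that ring O10-C5 drops to a single bond, C5-C8 rises to a double bond, C8-C7 drops to a single bond, and C9-C1 drops to a double bond. C7 stands across the ring from O10, with O6 outside the ring as the ketone oxygen.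

The structures are the gas-phase ones throughout, and a solvent model is laid on them in single-point calculations; as its zero a barrier has the separated molecules; the barriers told here are electronic energies, all at B3LYP-D3(BJ)/def2-SVP.

For this step a barrier of 5.6 kcal/mol in the gas phase stands beside one of 8.0 kcal/mol in a conductor-like polarizable continuum model of acetonitrile: the change of medium shifts the barrier by +2.4 kcal/mol.

Looking at all 277 counted steps of this class, the median of the shifts is +2.6 kcal/mol, and +1.4 kcal/mol to +3.3 kcal/mol is the span of eight in ten; this step belongs to those counted and lies within that span.

If a further step of this class is in question, the estimate of the barrier in the conductor-like model of acetonitrile is the value in the gas phase plus 2.6 kcal/mol; the margin that goes with the estimate is 1.2 kcal/mol, the farthest that the span runs from its median; the margin takes up the spread of the shift: how near a continuum model comes to a real solvent is another matter.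

Taking this step as the case, 5.6 kcal/mol plus 2.6 kcal/mol is 8.2 kcal/mol, and the calculation in the conductor-like model of acetonitrile has 8.0 kcal/mol; the gap, 0.2 kcal/mol, lies inside the margin; without the 2.6 kcal/mol of the rule the gap is 2.4 kcal/mol.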